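`O=[C:3]1NC[C@@H:8]2[N:1]1[CH2:7]2`

The carbonyl carbon C3 bears an oxygen, a ring nitrogen that carries hydrogen and the ring nitrogen N1, and N1 shares a three-membered ring with C7 and C8 in the reaction `O=[C:3]1NC[C@@H:8]2[N:1]1[CH2:7]2>>O=[C:3]1NC[C@H:8]1[N:1]=[CH2:7]`. What changes in this step is this: a carbon-carbon bond forms, a carbon-carbon bond breaks, a carbon-nitrogen bond breaks and a carbon-nitrogen single bond becomes a double bond; the class of this step holds steps that start from one molecule, taken from two public data sets and computed anew, that share one pattern of such changes with it. The class takes in which changing bonds share an atom and leaves out all else in a structure; in size the members go up to 10 non-hydrogen atoms. The reactant is a bicycle of two fused rings that share the atoms N1 and C8. The five-membered ring is a cyclic urea, with C3 as its carbonyl carbon between two nitrogens, and it runs on from N1 through C8 and a methylene carbon to the nitrogen that carries hydrogen. The three-membered ring is an aziridine. N1 is bonded to the three carbons C3, C7 and C8 and bears no hydrogen. C7 is a methylene carbon, and C8 is the ring-fusion carbon with one hydrogen. C3-N1 breaks in the urea, and C8-C7 breaks in the three-membered ring. The new bond C3-C8 joins the carbonyl carbon to the ring-fusion carbon, and C7-N1 rises to a double bond. At the saddle point the reacting atoms C3, N1, C7 and C8 form a ring of four atoms. New in the product is a four-membered ring, a beta-lactam, in which C3 bears the oxygen and C8 bears N1 as an imine nitrogen with C7 as its methylene end. Both barriers count from the minimum at the reactant end of the path, at B3LYP-D3(BJ)/def2-SVP, with geometries and harmonic frequencies of that level, as an ideal gas at 298.15 K and 1 atm; in this class one molecule passes through the saddle point. To the electronic barrier are added the changes in zero-point energy and thermal enthalpy and the entropy term, which is minus the temperature times the change in entropy. A correction of -4.4 kcal/mol leads from this step's barrier of 94.0 kcal/mol in electronic energy to 89.6 kcal/mol in free energy. Taken alone the entropy term amounts to -1.0 kcal/mol; with one molecule, translation is kept and rotation nearly so, and what changes is vibration. The class is counted over 151 steps: their median correction is -3.0 kcal/mol, and four in five of them fall between -4.1 kcal/mol and -1.5 kcal/mol; the step told here lies under that range. On a further step of the class take 3.0 kcal/mol off the electronic barrier and keep a margin of 1.5 kcal/mol: that held in at least four of five counted steps. Applied here the rule yields 91.0 kcal/mol, the calculation 89.6 kcal/mol; that leaves 1.4 kcal/mol, which is inside the margin; the margin is the greater distance from the median to an end of the range, so a step past the end nearer the median may still fall inside it.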